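Let us start at the reactant end, with every bond still as drawn. We have `C[CH:5](C)[O:2][NH:7]C(N)=O` on the board. C5 is the isopropyl carbon, carrying two methyl groups and one hydrogen, and it is bonded to O2. O2 is bonded to N7, and N7 carries a hydrogen and the carbamoyl group. On the other side of the arrow stands `C[CH:5](C)[N@H+:7](C(N)=O)[O-:2]`. There C5 is attached to N7, the nitrogen has four substituents and a formal positive charge, and O2 keeps only its link to N7 and bears the formal negative charge.

Reading the two drawings against each other, two bonds change. C5-O2 breaks. C5-N7 forms. The oxygen-nitrogen link is drawn single on both sides, so the isopropyl group moves from one atom to its direct neighbour.

We write our questions on the board. Does the path pass through a minimum on the way, or is it a single climb and descent? Where along the stretch does the transition state lie? Which of the two bonds has come further there? How high is the top?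

We need two conventions. On energies, barriers are counted from the minimum at the reactant end of the path; unless something else is named they are given in electronic energy, in the gas phase, at B3LYP-D3(BJ)/def2-SVP. For the bonding, the charges are IAO charges and the bond orders are of Wiberg's kind, in the IAO basis.

Now we walk along the path, keeping our eyes on C5 and its two partners. Near the start of the stretch we look at how C5 stands relative to O2 and to N7: 5% into the stretch of the path in which the bonds change, the electronic energy at B3LYP-D3(BJ)/def2-SVP in the gas phase stands at 33.1 kcal/mol above the minimum at the reactant end of the path; C5-N7 is 2.19 Å long (bond order 0.01), C5-O2 is 1.73 Å long (0.81).

On the shape of the profile, the calculation finds that the path runs in one stage. As for the location of the top, the transition state comes at 67% of the stretch of the path in which the bonds change. Let us look at both distances from C5 right there: 67% into the stretch of the path in which the bonds change, the electronic energy at B3LYP-D3(BJ)/def2-SVP in the gas phase stands at 73.5 kcal/mol above the minimum at the reactant end of the path; C5-N7 is 1.94 Å long (bond order 0.39), C5-O2 is 2.06 Å long (0.28). Comparing the progress of the two bonds, at the transition state, C5-N7 is less advanced than C5-O2. Each bond has its own midpoint on the stretch: C5-O2 is half changed at 54% of the stretch of the path in which the bonds change, and C5-N7 is half changed at 70% of that stretch. Taking both changes into account, judged by how far the bond changes have come, the transition state is central.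

Then the height. The path itself has a barrier of 73.5 kcal/mol in electronic energy above the minimum at the reactant end of the path at B3LYP-D3(BJ)/def2-SVP in the gas phase. A single-point energy on the same geometries yields a barrier of 72.6 kcal/mol in electronic energy above the minimum at the reactant end of the path at ωB97M-V/def2-TZVP//B3LYP-D3(BJ)/def2-SVP in the gas phase.

What remains is the far end of the stretch, where we look once again at C5, at the oxygen it has left and at the nitrogen that now holds it: 100% into the stretch of the path in which the bonds change, the electronic energy at B3LYP-D3(BJ)/def2-SVP in the gas phase stands at 54.8 kcal/mol above the minimum at the reactant end of the path; C5-N7 is 1.77 Å long (bond order 0.75), C5-O2 is 2.18 Å long (0.03).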